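Draw the two reactants side by side and they differ at one spot. Each is a four-membered ring holding an ester group. One ring carbon carries the ring oxygen and an ethyl group, and its remaining group is the one that varies. In the cyanomethyl member, `CC[C@@]1(CC#N)CC(=O)O1`, that group is a methylene bearing a cyano group. In the cyclopropyl member, `CC[C@@]1(C2CC2)CC(=O)O1`, it is a cyclopropyl ring.

With labels, the step reads `CC[C@@:4]1(CC#N)[CH2:9][C:1](=O)[O:2]1>>CC[C:4](CC#N)=[CH2:9].O=[C:1]=[O:2]`, and the cyclopropyl member runs the same way. C4 is the carbon with the varied group, C9 the ring methylene, C1 the carbonyl carbon and O2 the ring oxygen. C4-O2 breaks and C9-C1 breaks. C9-C4 rises to a double bond in the alkene, and O2-C1 rises to a double bond in carbon dioxide. The change therefore sits directly on a reacting atom and not further off.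

The forecaster reasoned that positive charge would build on C4 as the ring opened. It reasoned that a cyclopropyl group would feed an electron-poor carbon through its bent ring bonds. It reasoned that the cyano group would pull against that charge through the connecting methylene. The forecaster expected the cyclopropyl member to have the lower barrier. It judged that the charge would stay partial, and it guessed the size of the gap from that.

Barriers are counted from the reactant at its lowest located minimum; unless something else is named they are given in electronic energy, in the gas phase, at ωB97M-V/def2-TZVP//B3LYP-D3(BJ)/def2-SVP. The blind forecast that the cyclopropyl member would have the lower barrier holds: the barrier in electronic energy above the reactant at its lowest located minimum at ωB97M-V/def2-TZVP//B3LYP-D3(BJ)/def2-SVP in the gas phase for the cyclopropyl member, 35.6 kcal/mol, is lower than that for the cyanomethyl member, 40.8 kcal/mol. As for the size of the gap, the blind forecast of 3.0 kcal/mol for the gap by which the cyclopropyl member would lie below the other, both barriers taken in electronic energy above the reactant at its lowest located minimum at ωB97M-V/def2-TZVP//B3LYP-D3(BJ)/def2-SVP in the gas phase, came out 2.2 kcal/mol too small. In the calculation, the barrier in electronic energy above the reactant at its lowest located minimum at ωB97M-V/def2-TZVP//B3LYP-D3(BJ)/def2-SVP in the gas phase of the cyanomethyl member lies 5.2 kcal/mol above that of the cyclopropyl member.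

Now to the transition state of each member, bond by bond. Charges are IAO charges and bond orders are Wiberg bond orders in the IAO basis, at B3LYP-D3(BJ)/def2-SVP. The varied group stands on C4. The bond to ask about now is C4-O2, which joins that carbon to the ring oxygen. The two members are about the same in the share of its change in bond order that C4-O2 has made, the charge on C9, the charge on C4 and the charge on O2, all at the transition state.

Next comes the other bond that breaks, C9-C1, which joins the ring methylene to the carbonyl carbon. The share of its change in bond order that C9-C1 has made at the transition state of the cyclopropyl member, 32%, is smaller than that at the transition state of the cyanomethyl member, 40%. How evenly the two bonds move is a question for each member on its own. C4-O2 is further along than C9-C1 at the transition state of the cyanomethyl member, and at the transition state of the cyclopropyl member, C9-C1 is less advanced than C4-O2. Along the path from ring to products, the transition state is central in both members.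

The carbonyl carbon is the atom that leaves in carbon dioxide. There the calculation has C1 with a charge of 0.58 e at the transition state of the cyanomethyl member and C1 with a charge of 0.56 e at the transition state of the cyclopropyl member.

At the end of the step the ring is gone, and an alkene and carbon dioxide stand apart. The reaction energy in electronic energy between the separate, relaxed molecules of the two sides at ωB97M-V/def2-TZVP//B3LYP-D3(BJ)/def2-SVP in the gas phase for the cyanomethyl member, -5.8 kcal/mol, is lower than that for the cyclopropyl member, -3.9 kcal/mol.

Finally, with the method used for the geometries, the barrier in electronic energy above the reactant at its lowest located minimum at B3LYP-D3(BJ)/def2-SVP in the gas phase for the cyanomethyl member, 35.8 kcal/mol, is higher than that for the cyclopropyl member, 31.4 kcal/mol.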